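On `CCC=[C:7]=[O:6]` an ethyl group and a hydrogen sit on the end carbon of the ketene, next to the reacting atom C7; on `C[C:2](Cl)=[C:8]=O` a methyl group and a chlorine sit directly on the reacting atom C2. The step as drawn: `CCC=[C:7]=[O:6].C[C:2](Cl)=[C:8]=O>>CC/C=[C:7]1/[O:6][C:8](=O)[C@:2]1(C)Cl`. As drawn, from left to right, this step is a [2+2] cycloaddition of two ketenes to a 4-alkylidene beta-lactone (the diketene type).

Keep the roles of the two ketenes apart. The ketene with the ethyl group reacts through its carbon-oxygen double bond, C7-O6: C7 is its central carbon and O6 the oxygen on it. The carbon bearing the ethyl group is outside the bonds that change, and its double bond to C7 is there on both sides of the arrow. The ketene with the chlorine reacts through its carbon-carbon double bond, C2-C8: C2 is its end carbon and C8 its central carbon. The oxygen on C8 is outside the bonds that change too, and it is doubly bonded to C8 on both sides. C7 and C8 carry no substituent of their own in the reactants: each has just its two double bonds.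

Two bonds form, both between the two molecules. C2-C7 forms, joining the end carbon of one ketene to the central carbon of the other. C8-O6 forms, joining the other central carbon to the oxygen. C2-C8 drops to a single bond, and C7-O6 drops to a single bond.

New in the product is a four-membered ring of C2, C7, O6 and C8. C7 now bears the exocyclic double bond, C8 the carbonyl oxygen, and C2 the methyl group and the chlorine as a stereocentre.

Electronic energies in the gas phase, barriers from the separated molecules; both levels on geometries from B3LYP-D3(BJ)/def2-SVP. This step's barrier is 23.5 kcal/mol at M06-2X/def2-TZVP and 21.7 kcal/mol at ωB97M-V/def2-TZVP: it moves by -1.8 kcal/mol. That move has a median of -0.9 kcal/mol in its class (266 steps computed alike) and runs from -1.8 kcal/mol to -0.3 kcal/mol in eight of ten: this step lies at the lower edge of that span. Add the class's median to a barrier at M06-2X/def2-TZVP: in eight of ten or more of these steps the sum lay within 0.9 kcal/mol of the barrier at ωB97M-V/def2-TZVP; on a next step of the class allow for as much. Tried on this step: 22.6 kcal/mol expected, 21.7 kcal/mol found at ωB97M-V/def2-TZVP: off by 0.9 kcal/mol, inside the allowance.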